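`Cc1ccc(/[CH:1]=[CH:8]/[CH2:3][O:6][C:9](C(F)(F)F)=[NH:2])cc1`

The reactant carries a para-tolyl group on C1, one end of the alkene C1-C8. C8 is joined to the methylene carbon C3, which bears O6. O6 is joined to C9, and C9 bears a trifluoromethyl group and a double bond to N2, which carries one hydrogen. The step as drawn is `Cc1ccc(/[CH:1]=[CH:8]/[CH2:3][O:6][C:9](C(F)(F)F)=[NH:2])cc1>>Cc1ccc([C@H:1]([CH:8]=[CH2:3])[NH:2][C:9](C(F)(F)F)=[O:6])cc1`. N2-C1 forms and O6-C3 breaks. C8-C1 drops to a single bond and C3-C8 rises to a double bond. N2-C9 drops to a single bond and C9-O6 rises to a double bond.

As drawn, from left to right, this step is a [3,3]-sigmatropic rearrangement of an allylic imidate to an amide (the Overman type).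

At the transition state the reacting atoms form a ring of six atoms, and its shape is a chair.

From these structures the forecaster reasoned that the partial loss of the carbon-oxygen bond and of the aryl conjugation would govern the barrier. The forecaster expected positive character to gather on C1 and the electron-rich ring to ease the climb. The forecaster thought that the trifluoromethyl group would pull in two directions and change the barrier only modestly. The amide was expected to be far more stable than the imidate. The forecaster concluded that this gain would outweigh the lost conjugation between ring and alkene, so that the step should clearly release energy.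

The height of the saddle point comes next. Energies are given in electronic energy at ωB97M-V/def2-TZVP//B3LYP-D3(BJ)/def2-SVP in the gas phase and a barrier is counted from the reactant at its lowest located minimum, unless something else is named. For this step, the calculation gives a 35.1 kcal/mol barrier at ωB97M-V/def2-TZVP//B3LYP-D3(BJ)/def2-SVP in the gas phase, in electronic energy, above the reactant at its lowest located minimum. The blind forecast of 27.0 kcal/mol for the barrier in electronic energy above the reactant at its lowest located minimum at ωB97M-V/def2-TZVP//B3LYP-D3(BJ)/def2-SVP in the gas phase lies 8.1 kcal/mol under the calculated value.

The path itself starts from a minimum of its own. From that point the climb comes to a 27.5 kcal/mol barrier at ωB97M-V/def2-TZVP//B3LYP-D3(BJ)/def2-SVP in the gas phase, in electronic energy, above the minimum at the reactant end of the path.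

The method is the next thing to vary. One set of structures, the saddle point and the minima on both sides as optimised at B3LYP-D3(BJ)/def2-SVP, gives a barrier in electronic energy above the reactant at its lowest located minimum in the gas phase of 30.2 kcal/mol at B3LYP-D3(BJ)/def2-SVP, 35.1 kcal/mol at PBE0-D3(BJ)/def2-SVP, 37.8 kcal/mol at ωB97X-D/def2-SVP and 35.1 kcal/mol at ωB97M-V/def2-TZVP. Two of these values can also be read as shifts. With B3LYP-D3(BJ)/def2-SVP as the reference, PBE0-D3(BJ)/def2-SVP//B3LYP-D3(BJ)/def2-SVP gives a barrier, counted from the reactant at its lowest located minimum, that is 4.9 kcal/mol higher, in electronic energy in the gas phase. In the same comparison, with B3LYP-D3(BJ)/def2-SVP as the reference, ωB97X-D/def2-SVP//B3LYP-D3(BJ)/def2-SVP gives a barrier, counted from the reactant at its lowest located minimum, that is 7.6 kcal/mol higher, in electronic energy in the gas phase.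

Solvent shifts come last. Going from the gas phase to a conductor-like polarizable continuum model of acetonitrile at B3LYP-D3(BJ)/def2-SVP, in electronic energy, lowers the barrier, counted from the reactant at its lowest located minimum, by 3.5 kcal/mol, and going from the gas phase to the SMD (solvation model based on density) continuum model of acetonitrile at B3LYP-D3(BJ)/def2-SVP, in electronic energy, lowers the barrier, counted from the reactant at its lowest located minimum, by 3.2 kcal/mol. Likewise, going from the gas phase to a conductor-like polarizable continuum model of toluene at B3LYP-D3(BJ)/def2-SVP, in electronic energy, lowers the barrier, counted from the reactant at its lowest located minimum, by 1.9 kcal/mol, and going from the gas phase to the SMD (solvation model based on density) continuum model of toluene at B3LYP-D3(BJ)/def2-SVP, in electronic energy, lowers the barrier, counted from the reactant at its lowest located minimum, by 1.5 kcal/mol.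

What remains is where the step leads. The step shows a reaction energy of -20.6 kcal/mol at ωB97M-V/def2-TZVP//B3LYP-D3(BJ)/def2-SVP in the gas phase, in electronic energy, between the minima at the two ends of the path. The calculation also has a reaction energy of -20.0 kcal/mol at B3LYP-D3(BJ)/def2-SVP in the gas phase, in electronic energy, between the minima at the two ends of the path. The step further shows a reaction energy of -14.2 kcal/mol at ωB97M-V/def2-TZVP//B3LYP-D3(BJ)/def2-SVP in the gas phase, in electronic energy, between the reactant and the product, each at its lowest located minimum. The blind forecast of -17.0 kcal/mol for the reaction energy in electronic energy between the reactant and the product, each at its lowest located minimum at ωB97M-V/def2-TZVP//B3LYP-D3(BJ)/def2-SVP in the gas phase lies 2.8 kcal/mol under the calculated value.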